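Groups on and next to the reacting atoms, straight off the drawing: `COC[C@@H]1C[N:9]([Si:7](C)(C)C)[C:2]1=[O:1]>>COC[C@@H]1C[N:9]=[C:2]1[O:1][Si:7](C)(C)C`. N9 carries a trimethylsilyl group through Si7, plus a ring methylene, and its third neighbour is C2. C2 bears O1 as a carbonyl oxygen and is joined to the ring carbon that holds the methoxymethyl group. That side chain runs from the ring carbon through a methylene to an ether oxygen and a methyl group, and the ring carbon is the one stereocentre in the drawing.

The step drawn here, read from left to right, is a 1,3-shift of a silyl group from nitrogen to oxygen.

On the left stands a silylated lactam with a four-membered ring, `COC[C@@H]1C[N:9]([Si:7](C)(C)C)[C:2]1=[O:1]`. On the right stands a cyclic silyl imidate, `COC[C@@H]1C[N:9]=[C:2]1[O:1][Si:7](C)(C)C`. Neither side carries a formal charge. Si7 leaves N9 and passes to O1: Si7-O1 is the new bond, and Si7-N9 is lost. N9-C2 rises to a double bond, and C2-O1 drops to a single bond. On the product side N9 has two neighbours, the ring methylene and C2, with nothing on it outside the ring. O1 links C2 to Si7. C2 has three neighbours there: N9, O1 and the ring carbon with the side chain.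

Only the level of the energy changes: the geometries are those of B3LYP-D3(BJ)/def2-SVP; a reaction energy is the difference between the reactant and the product, each at its lowest located minimum; the comparison is of electronic energies in the gas phase. From M06-2X/def2-TZVP to ωB97M-V/def2-TZVP this step's reaction energy goes from 8.4 kcal/mol to 9.6 kcal/mol; the shift is +1.2 kcal/mol. Over 198 counted steps of this class, the shift has its median at +0.9 kcal/mol; +0.5 kcal/mol to +1.4 kcal/mol holds eight of ten; this step is among those counted and lies inside that span. For a further step of this class, the reaction energy at ωB97M-V/def2-TZVP is estimated as the one at M06-2X/def2-TZVP plus 0.9 kcal/mol; the margin is 0.5 kcal/mol (how far the span above reaches from its median); it is the shift's spread that the margin measures: how near either level comes to the true value is another matter. Applied to this step, the rule turns 8.4 kcal/mol into 9.3 kcal/mol (plus 0.9 kcal/mol), where ωB97M-V/def2-TZVP gives 9.6 kcal/mol, 0.3 kcal/mol away, inside the margin.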